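Exam question: for the step `n1ncoc1-c1ccc(OCc2ccc[c:6](c2C#N)[Cl:7])cc1.c1[n-:2]ncc1>>N#Cc1[c:6](cccc1COc1ccc(-c2ocnn2)cc1)-[n:2]1nccc1.[Cl-:7]`, how large is the barrier, and how long are C6-N2 and C6-Cl7 in the transition structure?

The forecaster could see the structures and the two bonds that change, and it could see no number of the calculation. In kind, the step is an attack of an anionic nucleophile at an aromatic carbon that bears a halogen. In the substrate, C6 carries the chlorine atom Cl7 and stands next to the ring carbon that bears the cyano group. The pyrazolide is a five-membered ring with its formal negative charge drawn on N2. Between the two sides of the equation, C6-N2 forms and C6-Cl7 breaks.

The forecaster reasoned that the cyano group next to C6 would activate the ring. It judged the aryloxymethyl group and the oxadiazole too remote to contribute much. The forecaster judged the pyrazolide a delocalized, fairly stabilized anion and only a moderate nucleophile. The two partners were thought to be well bound through ion-dipole and other weak contacts. That binding should cost some barrier, since the charge would have to give up these contacts to attack the ring. The forecaster reasoned that the bare anion in the gas phase would not be held back, and that the cyano group and the extended substrate would spread the developing charge well.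

The forecaster pictured a transition state near the adduct region. It expected C6-N2 to be fairly advanced but clearly longer than a normal aryl nitrogen bond. It expected C6-Cl7 to be moderately stretched beyond its usual value, since the ring should push out chloride as C6 pyramidalizes.

The source of the energies and geometries is a neural network potential, OrbMol v2. Throughout, gas-phase electronic energy is meant, counted from the complex of the two partners. For the height of the step, the computation returns a 14.7 kcal/mol barrier. The blind guess of 18.0 kcal/mol for the barrier proved 3.3 kcal/mol too high. The step as a whole has a reaction energy that comes to -30.4 kcal/mol between the minima at either end, with the products together as one complex. The start is one located arrangement of the partners, in one conformer, which need not be the lowest.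

Now the geometry. GFN2-xTB gave both the charges and the Wiberg bond orders. For the forming bond, the computed structure shows C6-N2 with a bond order of 0.39 at the saddle point and C6-N2 at 1.98 Å at the saddle. The guess of 1.85 Å for C6-N2 ended up 0.13 Å too short. Then comes C6-N2 at 1.41 Å at the path's end. The breaking bond appears as C6-Cl7 with a bond order of 0.92 in the transition structure. Its geometry pairs C6-Cl7 at 1.73 Å at the reactant end of the path with C6-Cl7 of length 1.77 Å at the transition state. The guess of 2.08 Å for C6-Cl7 lay 0.31 Å too long. The potential approximates ωB97M-V/def2-TZVPD. The energy of the saddle point was lowered by three tenths of a kcal/mol, to match DFT on steps of this kind.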